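The question: how high is the barrier of the step `CS[C@@H]1C[C@@H:6]2[CH:3]=[CH:9][C@H:4]1[N:5]=[N:8]2>>CS[C@@H]1C[CH:6]=[CH:3][CH:9]=[CH:4]1.[N:8]#[N:5]` at each of several levels of theory, when all of them use the same optimised structures?

Two bonds have to break, C6-N8 and N5-C4, and no new bond has to form between atoms that were apart. In the reactant, C6 and C4 are the bridgeheads. Each carries one atom of the N5-N8 unit, and the two bridgeheads are also linked through C3 and C9, which share a double bond. The methylthio group sits on the carbon next to C4. With the nitrogen bridge gone, C6-C3 rises to a double bond, C4-C9 rises to a double bond, and C9-C3 drops to a single bond. N5 and N8 leave as `N#N`, and the six-membered carbon ring remains as `CS[C@H]1C=CC=CC1`, with its methylthio group still in place.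

As drawn, from left to right, this step is a retro-Diels-Alder loss of dinitrogen from the bridged adduct of an azine and an alkene or allene.

The saddle point and the minima on both sides were optimised at B3LYP-D3(BJ)/def2-SVP in the gas phase, and each other level is a single point on those structures. What does a change of basis set do to the barrier? What does a change of functional do? Unless something else is named, an energy here is an electronic energy at B3LYP-D3(BJ)/def2-SVP in the gas phase and a barrier is counted from the reactant at its lowest located minimum.

Take the basis set to begin with: with B3LYP-D3(BJ)/def2-SVP as the reference, B3LYP-D3(BJ)/6-31G(d)//B3LYP-D3(BJ)/def2-SVP moves the barrier, counted from the reactant at its lowest located minimum, by no more than 0.6 kcal/mol, in electronic energy in the gas phase: the two values count as about the same. Now the functional, with the basis set of the reference kept: with B3LYP-D3(BJ)/def2-SVP as the reference, PBE0-D3(BJ)/def2-SVP//B3LYP-D3(BJ)/def2-SVP gives a barrier, counted from the reactant at its lowest located minimum, that is 3.5 kcal/mol higher, in electronic energy in the gas phase. The last single point is of the same kind: with B3LYP-D3(BJ)/def2-SVP as the reference, ωB97X-D/def2-SVP//B3LYP-D3(BJ)/def2-SVP gives a barrier, counted from the reactant at its lowest located minimum, that is 4.7 kcal/mol higher, in electronic energy in the gas phase.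

Now the barriers themselves, in the same order. The geometry's own level gives a barrier of 5.6 kcal/mol in electronic energy above the reactant at its lowest located minimum at B3LYP-D3(BJ)/def2-SVP in the gas phase. With the other basis set, the calculation has a barrier of 5.0 kcal/mol in electronic energy above the reactant at its lowest located minimum at B3LYP-D3(BJ)/6-31G(d)//B3LYP-D3(BJ)/def2-SVP in the gas phase. The next single point yields a barrier of 9.1 kcal/mol in electronic energy above the reactant at its lowest located minimum at PBE0-D3(BJ)/def2-SVP//B3LYP-D3(BJ)/def2-SVP in the gas phase. The remaining one yields a barrier of 10.3 kcal/mol in electronic energy above the reactant at its lowest located minimum at ωB97X-D/def2-SVP//B3LYP-D3(BJ)/def2-SVP in the gas phase.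

What is the energy of the whole step at each level? The geometry's own level gives a reaction energy of -37.8 kcal/mol in electronic energy between the separate, relaxed molecules of the two sides at B3LYP-D3(BJ)/def2-SVP in the gas phase. The other basis set gives a reaction energy of -35.9 kcal/mol in electronic energy between the separate, relaxed molecules of the two sides at B3LYP-D3(BJ)/6-31G(d)//B3LYP-D3(BJ)/def2-SVP in the gas phase. For the two remaining levels, the computed values are a reaction energy of -29.5 kcal/mol in electronic energy between the separate, relaxed molecules of the two sides at PBE0-D3(BJ)/def2-SVP//B3LYP-D3(BJ)/def2-SVP in the gas phase and a reaction energy of -35.6 kcal/mol in electronic energy between the separate, relaxed molecules of the two sides at ωB97X-D/def2-SVP//B3LYP-D3(BJ)/def2-SVP in the gas phase.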